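The reaction `C[C:2]1=[C:3](Oc2ccccc2)[CH2:6][C:9](=O)[O:1][CH2:8]1>>C[C:2]([C:3](Oc1ccccc1)=[CH2:6])=[CH2:8].O=[C:9]=[O:1]` requires two bonds to break, C6-C9 and C8-O1, and these two breaks divide one ring into two molecules. The reactant is a cyclic ester whose six-membered ring holds five carbons and one oxygen. Its ring runs from the ester oxygen O1 to the carbonyl carbon C9, on to the methylene carbon C6, across the ring double bond between C3 and C2, and through the methylene carbon C8 back to O1. C9 bears the carbonyl oxygen outside the ring, C3 bears a phenoxy group through that group's oxygen, and C2 bears a methyl group. Each methylene carbon carries two hydrogens and stands next to one end of the ring double bond. C9 departs with its two oxygens as carbon dioxide, in which O1-C9 rises to a double bond. The other product is an open-chain diene: C6-C3 and C2-C8 each rise to a double bond, C3-C2 drops to a single bond, and C6 and C8 are now terminal methylene carbons. 36 reactions that we have computed ourselves make up a card (the numbers of one class's reactions, counted together) of this reaction's class: each is, as drawn, a retro-hetero-Diels-Alder loss of carbon dioxide from a 3,6-dihydro-2-pyranone to a diene; these reactions all start from a 3,6-dihydro-2-pyranone with groups at positions 4 and 5. Energies are electronic energies at ωB97M-V/def2-TZVP//B3LYP-D3(BJ)/def2-SVP in the gas phase; a barrier counts from the minimum at the reactant end of the path. Half of the card's barriers lie under 44.0 kcal/mol, half over it; the middle eight tenths reach from 35.6 kcal/mol to 48.6 kcal/mol. The card's test on itself: each member is left out in turn and given the median of the others; the mean absolute error is 3.0 kcal/mol, and 58% of the estimates lie within two kcal/mol. For this reaction the estimate, the median of the other members, is 44.0 kcal/mol. Computed, this reaction's barrier comes to 37.6 kcal/mol. The range of eight in ten of the card's barriers has this one inside it. By 6.4 kcal/mol the estimate is too high: a miss larger than the card's mean error, 3.0 kcal/mol. At the saddle point, C6-C9 measures 1.69 Å to 1.80 Å in eight of ten of the card's reactions, 1.72 Å by the card's estimate and 1.67 Å in the calculation; C8-O1 measures 2.17 Å to 2.26 Å in eight of ten of the card's reactions, 2.21 Å by the card's estimate and 2.20 Å in the calculation.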